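`C=C[C:6]#[N+:4][O-:9].C/[CH:2]=[CH:1]/C=O`

Look with me at the ring of five atoms in which everything happens: C6, N4 and O9 from one molecule, C2 and C1 from the other. The three-atom piece belongs to `C=C[C:6]#[N+:4][O-:9]`, where C6 carries a vinyl group and is drawn with a triple bond to N4, N4 has a formal positive charge and O9 a formal negative one. The two-atom piece is the carbon-carbon double bond of `C/[CH:2]=[CH:1]/C=O`. C2 bears the methyl group and C1 bears the aldehyde group. The product is `C=C[C:6]1=[N:4][O:9][C@@H:2](C)[C@@H:1]1C=O`, a ring of five atoms as drawn.

What has to happen to the bonds? Read it off the two drawings. C6-C1 forms, and O9-C2 forms. C6-N4 drops to a double bond. C1-C2 drops to a single bond. The aldehyde group ends up on the ring carbon next to C6, and the methyl group on the ring carbon next to O9.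

That leaves you with questions which no drawing answers. How long are the two new bonds at a given place on the path, and what does it cost in energy to be there? Where on the path does the transition state lie? How high is the barrier? And do the bond changes come in one stage or in several?

Two conventions, and then we walk. On the energies, the level is B3LYP-D3(BJ)/def2-SVP in the gas phase and the energies are given in electronic energy, unless something else is named; a barrier is counted from the complex of the two partners. On the bonds, by bond order is meant the Wiberg bond order in the IAO basis.

Start at the reactant end and keep your eyes on the two gaps, the one between C6 and C1 and the one between O9 and C2. In the calculation, 4% into the stretch of the path in which the bonds change, the electronic energy at B3LYP-D3(BJ)/def2-SVP in the gas phase stands at 8.4 kcal/mol above the complex of the two partners; C6-C1 is 2.59 Å long (bond order 0.05), O9-C2 is 2.50 Å long (0.07).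

Where is the top? According to the computed path, the transition state lies at 38% of the stretch of the path in which the bonds change. And how does that place look when you go by the bonds themselves? Here judged by how far the bond changes have come, the transition state is early. You will also want to know how the two new bonds stand against each other at that place: at the transition state, O9-C2 and C6-C1 are about equally far along.

Now the height. The saddle point stands for a barrier in electronic energy above the complex of the two partners at B3LYP-D3(BJ)/def2-SVP in the gas phase that comes to 15.3 kcal/mol. On the same geometry, the second level yields a barrier in electronic energy above the complex of the two partners at ωB97M-V/def2-TZVP//B3LYP-D3(BJ)/def2-SVP in the gas phase that comes to 17.2 kcal/mol.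

What about the number of stages? For this reaction, along the path the bonds change in one stage. You can put a mark on each new bond: C6-C1 is half changed at 53% of the stretch of the path in which the bonds change, and O9-C2 is half changed at 56% of that stretch.

Go on toward the product end and look once again at the same two distances, at their bond orders, and at the sign of the energy. The optimised path shows that 76% into the stretch of the path in which the bonds change, the electronic energy at B3LYP-D3(BJ)/def2-SVP in the gas phase stands at 3.2 kcal/mol below the complex of the two partners; C6-C1 is 1.77 Å long (bond order 0.78), O9-C2 is 1.85 Å long (0.66).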